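`C#[C:1][c:6]1c[nH:8][n:5][cH:2]1`

The bonds of this step change within a ring of three atoms at the saddle point, made up of C1, C2 and C6. In the reactant `C#[C:1][c:6]1c[nH:8][n:5][cH:2]1`, the ethynyl group is attached through C1 to the ring carbon C6, and C6 has the ring carbon C2 as its neighbour. In the product `C#[C:1][C@H:2]1[N-:5][NH:8]C=[C+:6]1`, the same group stands on C2. The step is thus a shift of the ethynyl group from one ring carbon to the adjacent one: C1-C2 forms and C1-C6 breaks. As drawn, the product carries a formal positive charge on C6 and a formal negative charge on N5, and C2 has become a carbon with four single bonds, holding its hydrogen, C1, N5 and C6. The reactant as drawn carries no formal charges.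

The saddle point and the minima on both sides of it were optimised at B3LYP-D3(BJ)/def2-SVP in the gas phase; every other level enters as a single point on those geometries. Two questions are open. How high is the barrier of this shift at the level of the geometries? How far does that number move when the dispersion term is left out, or when another level takes over?

A convention comes before the energies: what follows is electronic energy at B3LYP-D3(BJ)/def2-SVP in the gas phase wherever nothing else is named, with each barrier counted from the minimum at the reactant end of the path. For the barrier, the calculation gives the following result: on the geometries optimised at B3LYP-D3(BJ)/def2-SVP, the saddle point's and those of the minima on both sides, the barrier in electronic energy above the minimum at the reactant end of the path in the gas phase comes to 104.8 kcal/mol at B3LYP-D3(BJ)/def2-SVP, 105.4 kcal/mol at B3LYP/def2-SVP and 103.1 kcal/mol at ωB97M-V/def2-TZVP.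

The reaction energies belong in a paragraph of their own. For the level of the geometries the calculation gives a reaction energy in electronic energy between the minima at the two ends of the path at B3LYP-D3(BJ)/def2-SVP in the gas phase that comes to 93.7 kcal/mol. The single points give a reaction energy in electronic energy between the minima at the two ends of the path at B3LYP/def2-SVP//B3LYP-D3(BJ)/def2-SVP in the gas phase that comes to 93.8 kcal/mol, and then a reaction energy in electronic energy between the minima at the two ends of the path at ωB97M-V/def2-TZVP//B3LYP-D3(BJ)/def2-SVP in the gas phase that comes to 90.4 kcal/mol.

The shifts of the barrier remain, in the same order of levels. As for the dispersion term, at B3LYP-D3(BJ)/def2-SVP, in electronic energy, the D3(BJ) dispersion term moves the barrier, counted from the minimum at the reactant end of the path, by 0.6 kcal/mol, which counts as about the same. As for the remaining level, set against B3LYP-D3(BJ)/def2-SVP, ωB97M-V/def2-TZVP//B3LYP-D3(BJ)/def2-SVP lowers the barrier, counted from the minimum at the reactant end of the path, by 1.8 kcal/mol, both in electronic energy in the gas phase.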